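Which groups sit on the reacting atoms of `CC(=O)[CH:9]=[N+:5]=[N-:3].CCC(=O)/[CH:4]=[CH:2]/C>>CCC(=O)[C@@H:4]1[N:3]=[N:5][C@@H:9](C(C)=O)[C@H:2]1C`? C9 bears an acetyl group and ends the diazo chain C9, N5, N3. C2 bears a methyl group, C4 bears a propanoyl group, and a double bond joins C2 and C4. Two new bonds must appear, C9-C2 and N3-C4. C9-N5 drops to a single bond, and C2-C4 drops to a single bond. The product holds a five-membered ring of C4, N3, N5, C9 and C2. As drawn, from left to right, this step is a 1,3-dipolar cycloaddition of a diazo compound to an alkene.

What could be estimated from these drawings alone? The forecaster reasoned that the acetyl group on C9 would blunt the nucleophilicity of the dipole. The forecaster thought that the methyl group on C2 would slightly lower the electrophilicity of that carbon. The alkene should be a reasonably activated partner. The acetyl and methyl groups should each raise the barrier. The forecaster reasoned that trading two pi bonds for two sigma bonds should release energy. It expected the five-membered ring and the lost conjugation of the dipole to temper that release.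

What must be fixed before any number can be trusted to mean something? Unless the sentence names something else, read every energy as electronic energy at ωB97M-V/def2-TZVP on geometries from B3LYP-D3(BJ)/def2-SVP in the gas phase and every barrier as measured from the separated molecules.

How high is the saddle point on those terms? The calculation places it at a barrier of 15.8 kcal/mol above the separated molecules, in electronic energy at ωB97M-V/def2-TZVP//B3LYP-D3(BJ)/def2-SVP in the gas phase. As for that height, the blind forecast of 15.0 kcal/mol for the barrier in electronic energy above the separated molecules at ωB97M-V/def2-TZVP//B3LYP-D3(BJ)/def2-SVP in the gas phase came out 0.8 kcal/mol too low, which counts as a hit.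

Is bare electronic energy the right kind of energy to quote? Zero-point energy is the vibrational energy that a molecule keeps even at absolute zero. With that term included, the saddle point stands at a barrier of 17.5 kcal/mol above the separated molecules, in electronic energy with zero-point energy at ωB97M-V/def2-TZVP//B3LYP-D3(BJ)/def2-SVP in the gas phase. Enthalpy brings a barrier of 16.8 kcal/mol above the separated molecules, in enthalpy at ωB97M-V/def2-TZVP//B3LYP-D3(BJ)/def2-SVP in the gas phase. Free energy brings a barrier of 30.3 kcal/mol above the separated molecules, in free energy (harmonic, 1 atm) at ωB97M-V/def2-TZVP//B3LYP-D3(BJ)/def2-SVP in the gas phase.

Does that last figure depend on how the low modes are handled? Their treatment gives a barrier of 31.3 kcal/mol above the separated molecules, in free energy (low modes after Grimme, 1 atm) at ωB97M-V/def2-TZVP//B3LYP-D3(BJ)/def2-SVP in the gas phase. And the standard state? Its change gives a barrier of 28.4 kcal/mol above the separated molecules, in free energy (harmonic, 1 M) at ωB97M-V/def2-TZVP//B3LYP-D3(BJ)/def2-SVP in the gas phase. With both choices made, the step shows a barrier of 29.4 kcal/mol above the separated molecules, in free energy (low modes after Grimme, 1 M) at ωB97M-V/def2-TZVP//B3LYP-D3(BJ)/def2-SVP in the gas phase.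

Where, though, does the count begin? The minimum at the reactant end of the path is a second zero, the complex of the two partners. From there the saddle point stands at a barrier of 21.6 kcal/mol above the complex of the two partners, in electronic energy at ωB97M-V/def2-TZVP//B3LYP-D3(BJ)/def2-SVP in the gas phase. The free-energy count from the same zero shows a barrier of 24.5 kcal/mol above the complex of the two partners, in free energy (harmonic, 1 atm) at ωB97M-V/def2-TZVP//B3LYP-D3(BJ)/def2-SVP in the gas phase.

How far apart do the two zeros lie? Counted from the complex of the two partners the barrier in electronic energy at B3LYP-D3(BJ)/def2-SVP in the gas phase is 7.4 kcal/mol higher than counted from the separated molecules. One caution: in a basis of this size each partner borrows the other's basis functions once the two are close, which lowers the complex and the transition state by a few kcal/mol against the separated molecules (basis-set superposition).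

Where does the step lead? The path shows a -12.7 kcal/mol reaction energy between the minima at the two ends of the path, in electronic energy at B3LYP-D3(BJ)/def2-SVP in the gas phase. The path also shows a -21.2 kcal/mol reaction energy between the minima at the two ends of the path, in electronic energy at ωB97M-V/def2-TZVP//B3LYP-D3(BJ)/def2-SVP in the gas phase. The step shows a -28.4 kcal/mol reaction energy between the separate, relaxed molecules of the two sides, in electronic energy at ωB97M-V/def2-TZVP//B3LYP-D3(BJ)/def2-SVP in the gas phase. The blind forecast of -31.0 kcal/mol for the reaction energy in electronic energy between the separate, relaxed molecules of the two sides at ωB97M-V/def2-TZVP//B3LYP-D3(BJ)/def2-SVP in the gas phase came out 2.6 kcal/mol too low.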